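How high is the barrier of `COc1ccc([C:6]#[N+:3][CH-:7][C:8](C(F)(F)F)=[CH2:1])cc1>>COc1ccc([C:6]2=[N:3][CH:7]=[C:8](C(F)(F)F)[CH2:1]2)cc1`, and how much does that number depend on the level of theory?

One bond has to be made, C6-C1, and the drawing breaks none. C6 carries the methoxy-substituted aryl ring and is bonded to N3. C1 is the methylene end of the alkene, and its inner carbon, C8, holds the trifluoromethyl group. In the product C6-N3 is drawn double where the reactant has it triple, C8-C1 drops to a single bond and C7-C8 rises to a double bond. The new bond closes a five-membered ring of C6, N3, C7, C8 and C1.

The step drawn here, read from left to right, is a 1,5-electrocyclisation of a C-vinyl nitrile ylide.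

The saddle point of this step and the minima on both sides were optimised at B3LYP-D3(BJ)/def2-SVP, and each further level is a single point on those geometries. Two questions are open, then. What barrier does each level give for the closure of C6-C1? And how large is the shift at each single point against the level of the geometries?

The level is B3LYP-D3(BJ)/def2-SVP in the gas phase, the energies are given in electronic energy and a barrier is counted from the reactant at its lowest located minimum, unless something else is named. With that settled, the calculation has a barrier that comes to 11.9 kcal/mol in electronic energy above the reactant at its lowest located minimum at B3LYP-D3(BJ)/def2-SVP in the gas phase. Now take the single points in turn. The first carries a barrier that comes to 10.6 kcal/mol in electronic energy above the reactant at its lowest located minimum at B3LYP-D3(BJ)/6-31G(d)//B3LYP-D3(BJ)/def2-SVP in the gas phase. The second shows a barrier that comes to 11.0 kcal/mol in electronic energy above the reactant at its lowest located minimum at M06-2X/6-311+G(d,p)//B3LYP-D3(BJ)/def2-SVP in the gas phase. The third has a barrier that comes to 11.6 kcal/mol in electronic energy above the reactant at its lowest located minimum at M06-2X/def2-TZVP//B3LYP-D3(BJ)/def2-SVP in the gas phase. The fourth shows a barrier that comes to 9.2 kcal/mol in electronic energy above the reactant at its lowest located minimum at PBE0-D3(BJ)/def2-TZVP//B3LYP-D3(BJ)/def2-SVP in the gas phase.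

Now the other end of the path. Where does the closed ring lie against the reactant? The level of the geometries has a reaction energy that comes to -43.0 kcal/mol in electronic energy between the reactant and the product, each at its lowest located minimum at B3LYP-D3(BJ)/def2-SVP in the gas phase. The first single point carries a reaction energy that comes to -45.1 kcal/mol in electronic energy between the reactant and the product, each at its lowest located minimum at B3LYP-D3(BJ)/6-31G(d)//B3LYP-D3(BJ)/def2-SVP in the gas phase. The second shows a reaction energy that comes to -49.1 kcal/mol in electronic energy between the reactant and the product, each at its lowest located minimum at M06-2X/6-311+G(d,p)//B3LYP-D3(BJ)/def2-SVP in the gas phase. The third has a reaction energy that comes to -48.2 kcal/mol in electronic energy between the reactant and the product, each at its lowest located minimum at M06-2X/def2-TZVP//B3LYP-D3(BJ)/def2-SVP in the gas phase. The fourth shows a reaction energy that comes to -50.1 kcal/mol in electronic energy between the reactant and the product, each at its lowest located minimum at PBE0-D3(BJ)/def2-TZVP//B3LYP-D3(BJ)/def2-SVP in the gas phase.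

Back to the barrier, with the single points in the order used above. For the first, going from B3LYP-D3(BJ)/def2-SVP to B3LYP-D3(BJ)/6-31G(d)//B3LYP-D3(BJ)/def2-SVP, in electronic energy in the gas phase, lowers the barrier, counted from the reactant at its lowest located minimum, by 1.3 kcal/mol. For the second, going from B3LYP-D3(BJ)/def2-SVP to M06-2X/6-311+G(d,p)//B3LYP-D3(BJ)/def2-SVP, in electronic energy in the gas phase, moves the barrier, counted from the reactant at its lowest located minimum, by 0.9 kcal/mol: the two values count as about the same. For the third, going from B3LYP-D3(BJ)/def2-SVP to M06-2X/def2-TZVP//B3LYP-D3(BJ)/def2-SVP, in electronic energy in the gas phase, moves the barrier, counted from the reactant at its lowest located minimum, by 0.3 kcal/mol: the two values count as about the same. For the fourth, going from B3LYP-D3(BJ)/def2-SVP to PBE0-D3(BJ)/def2-TZVP//B3LYP-D3(BJ)/def2-SVP, in electronic energy in the gas phase, lowers the barrier, counted from the reactant at its lowest located minimum, by 2.7 kcal/mol.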